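What can be known before any number? Start with the drawing. The lactone `O=c1o[cH:1][cH:5][c:4](-c2ccccc2)[cH:8]1` is a six-membered ring. Its phenyl group stands on C4, C1 carries the ring oxygen, and C8 stands next to the carbonyl carbon. The methoxy member brings the alkyne `CO[C:9]#[CH:2]` to this ring, and the trifluoromethyl member brings `FC(F)(F)[C:9]#[CH:2]`. In both alkynes C2 carries a hydrogen, and the group that varies sits on C9, an atom that gains a bond. The methoxy reaction as drawn is `O=c1o[cH:1][cH:5][c:4](-c2ccccc2)[cH:8]1.CO[C:9]#[CH:2]>>CO[C:9]1=[CH:2][C@@H:8]2C(=O)O[C@H:1]1[CH:5]=[C:4]2c1ccccc1`. Two bonds form, C8-C2 and C1-C9, and the trifluoromethyl reaction forms the same two.

What should one group on C9 do to such a step? The forecaster reasoned that C1 would be the electrophilic end of the ring and C8 the nucleophilic end. It reasoned that a trifluoromethyl group should make C2 electrophilic, and that a methoxy group should make C2 nucleophilic. The forecaster expected matched ends to meet in the trifluoromethyl member. It expected a mismatch in the methoxy member, with a nucleophilic C2 sent to C8 and the oxygen-bearing C9 forced onto C1. The forecaster concluded that the trifluoromethyl member would have the lower barrier, and it guessed a size for the gap.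

What follows is electronic energy at ωB97M-V/def2-TZVP on geometries from B3LYP-D3(BJ)/def2-SVP in the gas phase wherever nothing else is named, with each barrier counted from the separated molecules. On the two barriers, the blind forecast that the trifluoromethyl member would have the lower barrier holds: the barrier in electronic energy above the separated molecules at ωB97M-V/def2-TZVP//B3LYP-D3(BJ)/def2-SVP in the gas phase for the trifluoromethyl member, 18.8 kcal/mol, is lower than that for the methoxy member, 21.8 kcal/mol. The barrier in electronic energy above the separated molecules at ωB97M-V/def2-TZVP//B3LYP-D3(BJ)/def2-SVP in the gas phase of the methoxy member lies 3.0 kcal/mol above that of the trifluoromethyl member. For the width of that gap, the blind forecast of 4.0 kcal/mol for the gap by which the trifluoromethyl member would lie below the other, both barriers taken in electronic energy above the separated molecules at ωB97M-V/def2-TZVP//B3LYP-D3(BJ)/def2-SVP in the gas phase, came out 1.0 kcal/mol too large, which counts as a hit.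

A pair of barriers leaves open what the bonds are doing at the saddle point, and a sceptic wants a yardstick for that: the bond orders are of Wiberg's kind, in the IAO basis, at B3LYP-D3(BJ)/def2-SVP. The varied group sits on C9. The bond to ask about now is C1-C9, with its partner C8-C2 beside it. Taking this pair in the methoxy member, C1-C9 and C8-C2 are about equally far along at the transition state of the methoxy member. What does the trifluoromethyl group change in these bonds? The two members are about the same in the mean share of their change in bond order that the two forming bonds have made, the share of its change in bond order that C8-C2 has made, the share of its change in bond order that C1-C9 has made and the synchronicity, all at the transition state. Where on the path does the saddle point stand? The transition state is early in both members.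

Where does each step end? The reaction energy in electronic energy between the separate, relaxed molecules of the two sides at ωB97M-V/def2-TZVP//B3LYP-D3(BJ)/def2-SVP in the gas phase for the methoxy member, -49.7 kcal/mol, is lower than that for the trifluoromethyl member, -46.6 kcal/mol.

One question remains: what do the barriers look like at the level that supplied the geometries? The barrier in electronic energy above the separated molecules at B3LYP-D3(BJ)/def2-SVP in the gas phase for the methoxy member, 17.9 kcal/mol, is higher than that for the trifluoromethyl member, 14.2 kcal/mol.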